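`C[C:5](=[CH2:4])[C:7]([N:3]1[CH2:1]C(Oc2ccc(C(=O)c3c(-c4ccc(O)cc4)sc4cc(O)ccc34)cc2)[CH2:2]1)=[O:6]`

The walk begins at the hydroxyl group on the benzene half of the benzothiophene. The thiophene half carries a hydroxyphenyl group on the carbon beside sulfur and, on the neighbouring carbon, a ketone. From that ketone a benzene ring leads, through its opposite carbon, to an ether oxygen, and this oxygen sits on the azetidine ring at the carbon across from N3. Within the ring, C1 and C2 each bond to N3, which in turn bonds to C7, the carbonyl carbon bearing O6 and C5. On C5 stand a methyl group and the terminal methylene C4, which together complete the alkene unit at the far end of the amide. The step is a rotation about the carbon-nitrogen bond of a tertiary amide. Which ring carbon lies on the side of O6 at each end of the motion? Does N3 keep its shape on the way over? Does the alkene unit stay still meanwhile? What does the passage cost, and do the ends differ in energy?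

The energies and geometries rest on a neural network potential, OrbMol v2. The side of O6 is held by C1 at the start and by C2 at the end. The drawing makes C1 and C2 equivalent: the two ends differ only in how the rest is folded. The dihedral angle O6-C7-N3-C2 goes from about 145° at the start to 51° at the saddle and to about -15° at the end. The dihedral angle O6-C7-N3-C1 is about 15° at the start, -51° at the saddle point and about -145° at the end. At the saddle point C1 and C2 straddle the carbonyl plane and lean toward O6. C7-N3 passes from 1.36 Å through 1.44 Å in the transition state to 1.36 Å. At the transition state the sum of the three bond angles at N3 comes to about 320°; it is 346° at the start and 346° at the end. The potential imitates ωB97M-V/def2-TZVPD. C7-O6 stands at 1.21 Å at the transition state, against 1.22 Å at the start and 1.22 Å at the end. A turn about C5-C7 comes with the motion: the twist about C5-C7 (zero when flat) reads about 0° at the saddle, against about 35° at the start and about 35° at the end.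

Values are gas-phase electronic energy, counted from the first minimum, save where noted. The passage costs an 11.7 kcal/mol barrier in electronic energy. A single initial conformer stands behind the barrier. Its thermal counterpart stands at 12.2 kcal/mol as the free energy of activation at 298 K (Grimme's treatment of low modes). End minus start comes to 0.0 kcal/mol in electronic energy, and the two count as level. The free energy of the step at 298 K comes to -0.1 kcal/mol. Only one of the two ways over the top was calculated.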